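Next to the reacting carbons sit a hydroxyl group and a carbonate group: in `C=[C:3]([CH2:2][OH:7])OC(=O)O`, C2 carries the hydroxyl oxygen O7 and two hydrogens, one of them H2, while C3 carries a methylene end through a double bond and the oxygen of a hydrogen carbonate group. The step as drawn is `C=[C:3](OC(=O)O)[CH2:2][OH:7]>>[H]/[O+:7]=[C-:2]/[H].C=[CH:3]OC(=O)O`. The steps of its class are taken from two public data sets and computed anew: those in which the same pattern of bonds between the same elements forms, breaks and changes in order.

The starting molecule has an open chain of three carbons: the methylene end, then C3, then C2. It holds no ring and no formal charge. The methylene end stays double-bonded to C3 in the step, and the hydrogen carbonate group stays on C3 through its oxygen, with its carbonyl and its hydroxyl group as drawn. O7 keeps its own hydrogen, and C2 keeps the hydrogen that is not H2.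

The changes lie among C2, C3, H2 and O7. C2-C3 breaks, and this parts the molecule into two fragments. C2-H2 breaks too, and C3-H2 forms, in the same step. C2-O7 rises to a double bond. At the saddle point, C2, C3 and H2 form a ring of three atoms, and C2-O7 lies outside that ring.

The two fragments are `C=[CH:3]OC(=O)O`, where C3 now bears the former H2 in the place where C2 stood, and `[H]/[C-:2]=[O+:7]/[H]`, where the new double bond joins C2, with one hydrogen and a formal negative charge, to O7, with one hydrogen and a formal positive charge.

On geometries from B3LYP-D3(BJ)/def2-SVP throughout: electronic energies in the gas phase, with barriers from the minimum at the reactant end of the path. This step's barrier reads 81.6 kcal/mol at B3LYP/def2-SVP and 82.4 kcal/mol at B3LYP-D3(BJ)/def2-SVP, a move by +0.8 kcal/mol. That move has a median of -0.3 kcal/mol in its class (223 steps computed alike) and runs from -0.6 kcal/mol to +0.2 kcal/mol in eight of ten: this step lies over the upper end of that span. The class's median move, -0.3 kcal/mol, is small: what counts on a next step of this class computed alike is the allowance: the barrier at B3LYP/def2-SVP with the median added came within 0.5 kcal/mol of the barrier at B3LYP-D3(BJ)/def2-SVP in eight of ten or more of these steps. For this step the sum is 81.3 kcal/mol and the barrier at B3LYP-D3(BJ)/def2-SVP 82.4 kcal/mol: 1.1 kcal/mol apart, outside the allowance; taken as it is, the barrier at B3LYP/def2-SVP misses that at B3LYP-D3(BJ)/def2-SVP by 0.8 kcal/mol; this step is itself among the 223 steps counted. B3LYP-D3(BJ)/def2-SVP puts this step's barrier too low: on the same geometries ωB97M-V/def2-TZVP gives 89.8 kcal/mol.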